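Student: In this imine with a propyl chain, which bonds change when ethene is split off, and how does the molecule get from one side to the other?

Tutor: Let us begin with the drawing. The reactant is `[H]/N=C(C)/[C:4](=[N:3]\[H])[CH2:7][CH2:2][CH3:6]`. C4 is an imine carbon, doubly bonded to N3, and N3 carries a hydrogen of its own. On its other side C4 is joined to a second imine carbon, which bears a methyl group. The remaining substituent on C4 is a propyl chain: C7 is the methylene group next to C4, then comes C2, then the terminal carbon C6, and H6 is one of the hydrogens on C6. The products are `[H]/N=C(\C)[C:4]([NH2:3])=[CH2:7]` and `[CH2:6]=[CH2:2]`.

Compare the two sides bond by bond. N3-H6 forms. C6-H6 breaks, and C7-C2 breaks as well. C2-C6 rises to a double bond and becomes ethene. C7-C4 rises to a double bond, and C4-N3 drops to a single bond, so the imine nitrogen ends as an amino group on a new alkene. The reacting atoms N3, C4, C7, C2, C6 and H6 form a ring of six atoms at the transition state.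

That leaves open questions. Where do the atoms stand at the start of the stretch in which the bonds change? How high is the barrier? Where on the path does the transition state lie? Does the carbon-carbon cleavage keep pace with the transfer of the hydrogen?

Two conventions come in here. On the energies, unless something else is named, an energy here is an electronic energy at B3LYP-D3(BJ)/def2-SVP in the gas phase, and a barrier is counted from the minimum at the reactant end of the path. On the bonds, the charges are IAO charges and the bond orders are of Wiberg's kind, in the IAO basis.

Now walk the path from the reactant end. Look at the distance from H6 to the nitrogen, and at the two bonds that have to go: at 3% of the stretch of the path in which the bonds change the electronic energy at B3LYP-D3(BJ)/def2-SVP in the gas phase is 11.4 kcal/mol above the minimum at the reactant end of the path, with N3-H6 at 1.83 Å (bond order 0.07), C6-H6 at 1.09 Å (0.89), C7-C2 at 1.59 Å (0.97).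

The next thing to ask about is the top of the path. For its position, the transition state comes at 49% of the stretch of the path in which the bonds change. The calculation finds a barrier of 46.3 kcal/mol in electronic energy above the minimum at the reactant end of the path at B3LYP-D3(BJ)/def2-SVP in the gas phase. On the same geometries, the second method yields a barrier of 53.6 kcal/mol in electronic energy above the minimum at the reactant end of the path at ωB97M-V/def2-TZVP//B3LYP-D3(BJ)/def2-SVP in the gas phase.

What of the sequence of hydrogen transfer and chain cleavage? In the computed bond orders, along the path C7-C2 lags behind N3-H6. As for the number of stages, the path runs in one stage.

Finally, go to the product end and look at the same three contacts again, now asking how far ethene stands from C7 and where H6 sits: at 98% of the stretch of the path in which the bonds change the electronic energy at B3LYP-D3(BJ)/def2-SVP in the gas phase is 32.5 kcal/mol above the minimum at the reactant end of the path, with N3-H6 at 1.02 Å (bond order 0.88), C6-H6 at 2.14 Å (0.03), C7-C2 at 2.44 Å (0.11).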